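Five reacting atoms make up the ring in which the bonds change at the saddle point, and the labels of the reaction name them: `C/[N:1]=[N+:9](\C)[N-:3]C1CC1.C1C[CH:2]=[CH:4]O1>>C[N:1]1[N:9](C)[N:3](C2CC2)[C@@H:4]2OCC[C@H:2]12`. N1, N9 and N3 are the chain of `C/[N:1]=[N+:9](\C)[N-:3]C1CC1`, with a methyl group on N1, a second methyl group on N9 and a cyclopropyl group on N3. The formal plus charge stands on N9 and the formal minus charge on N3. C2 and C4 are the alkene carbons of `[CH:2]1=[CH:4]OCC1`, and C4 is the one bonded to the ring oxygen.

The step drawn here, read from left to right, is a 1,3-dipolar cycloaddition of an azimine to an alkene.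

Which bonds must change? The labels on the product pair N1 with C2 and N3 with C4, so two bonds form: N1-C2 and N3-C4. C2-C4 drops to a single bond, and N1-N9 drops to a single bond. In the drawn product `C[N:1]1[C@H:2]2CCO[C@H:4]2[N:3](C2CC2)[N:9]1C`, the three nitrogens and the two carbons stand in a new five-membered ring, which shares C2-C4 with the ring that holds the oxygen.

Where do the geometries come from? The saddle point and the minima on both sides were optimised at B3LYP-D3(BJ)/def2-SVP in gas phase, and the transition state is exo. Every other level is a single point on those geometries.

How high is the barrier at the geometry's own level, and what does each other level give for this saddle point? Throughout, energies are given in electronic energy at B3LYP-D3(BJ)/def2-SVP in the gas phase, unless something else is named, and a barrier is counted from the separated molecules. The geometry's own level gives a barrier in electronic energy above the separated molecules at B3LYP-D3(BJ)/def2-SVP in the gas phase that comes to 2.3 kcal/mol. The first single point shows a barrier in electronic energy above the separated molecules at B3LYP-D3(BJ)/def2-TZVP//B3LYP-D3(BJ)/def2-SVP in the gas phase that comes to 8.3 kcal/mol. Turning to the other functional, the calculation arrives at a barrier in electronic energy above the separated molecules at ωB97X-D/6-311+G(d,p)//B3LYP-D3(BJ)/def2-SVP in the gas phase that comes to 8.1 kcal/mol. The last single point yields a barrier in electronic energy above the separated molecules at ωB97X-D/def2-TZVP//B3LYP-D3(BJ)/def2-SVP in the gas phase that comes to 10.8 kcal/mol.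

What lies between the two ends of the path? The geometry's own level returns a -50.4 kcal/mol reaction energy in electronic energy between the separate, relaxed molecules of the two sides at B3LYP-D3(BJ)/def2-SVP in the gas phase. The first single point has a -40.4 kcal/mol reaction energy in electronic energy between the separate, relaxed molecules of the two sides at B3LYP-D3(BJ)/def2-TZVP//B3LYP-D3(BJ)/def2-SVP in the gas phase. The next one comes to a -53.4 kcal/mol reaction energy in electronic energy between the separate, relaxed molecules of the two sides at ωB97X-D/6-311+G(d,p)//B3LYP-D3(BJ)/def2-SVP in the gas phase. The last one gives a -50.0 kcal/mol reaction energy in electronic energy between the separate, relaxed molecules of the two sides at ωB97X-D/def2-TZVP//B3LYP-D3(BJ)/def2-SVP in the gas phase.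

How far does each barrier stand from the one at the geometry's own level? In electronic energy in the gas phase, the change from B3LYP-D3(BJ)/def2-SVP to B3LYP-D3(BJ)/def2-TZVP//B3LYP-D3(BJ)/def2-SVP raises the barrier, counted from the separated molecules, by 6.0 kcal/mol. Next, in electronic energy in the gas phase, the change from B3LYP-D3(BJ)/def2-SVP to ωB97X-D/6-311+G(d,p)//B3LYP-D3(BJ)/def2-SVP raises the barrier, counted from the separated molecules, by 5.8 kcal/mol. Finally, in electronic energy in the gas phase, the change from B3LYP-D3(BJ)/def2-SVP to ωB97X-D/def2-TZVP//B3LYP-D3(BJ)/def2-SVP raises the barrier, counted from the separated molecules, by 8.6 kcal/mol.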